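The forecaster saw the drawn structures and the bonds that change, and it saw no number of the calculation. The step in question is `FC(F)(F)[C@H:4]([CH:1]=[CH2:7])[CH2:8][C:3](C(F)(F)F)=[CH2:5]>>FC(F)(F)/[CH:4]=[CH:1]/[CH2:7][CH2:5][C:3](C(F)(F)F)=[CH2:8]`. The step drawn here, read from left to right, is a Cope rearrangement. In the reactant C4 bears a trifluoromethyl group and carries the vinyl unit made of C1 and C7. C4 is also joined to the methylene carbon C8. C8 is joined in turn to C3, which bears the second trifluoromethyl group and is double-bonded to the terminal methylene carbon C5. Read from left to right, C7-C5 forms and C4-C8 breaks. In the drawn product C1-C4 and C8-C3 are double bonds, while C7-C1 and C3-C5 are single bonds. The six carbons C1, C3, C4, C5, C7 and C8 make up the ring of reacting atoms.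

The forecaster reasoned that the trifluoromethyl group on C4 would loosen the breaking bond. It expected C4-C8 to be somewhat longer at the transition state than in an unsubstituted case. The forecaster argued that the trifluoromethyl group on C3 would favour a looser and more dissociative transition structure. The forming bond C7-C5 should then be fairly long as well. The forecaster expected a concerted and largely synchronous shift, and it reasoned that this would keep the transition state central. The forecaster reasoned that electron-withdrawing groups would leave the barrier close to the parent value. It thought the loosened breaking bond might bring the barrier down somewhat.

Now the calculation. The path runs in one stage. At the saddle point the six reacting atoms lie roughly as in the chair form of cyclohexane, not as in its boat form. For the energies, energies are given in electronic energy at ωB97M-V/def2-TZVP//B3LYP-D3(BJ)/def2-SVP in the gas phase and a barrier is counted from the minimum at the reactant end of the path, unless something else is named. The step comes with a reaction energy of 0.3 kcal/mol in electronic energy between the minima at the two ends of the path at ωB97M-V/def2-TZVP//B3LYP-D3(BJ)/def2-SVP in the gas phase. Continuum media are the next question. At B3LYP-D3(BJ)/def2-SVP, in electronic energy, the SMD (solvation model based on density) continuum model of acetonitrile in place of the gas phase moves the barrier, counted from the reactant at its lowest located minimum, by 0.9 kcal/mol: the two values count as about the same. At B3LYP-D3(BJ)/def2-SVP, in electronic energy, the SMD (solvation model based on density) continuum model of toluene in place of the gas phase moves the barrier, counted from the reactant at its lowest located minimum, by 0.8 kcal/mol: the two values count as about the same. The barrier itself comes last among the energies. Keeping the structures of the saddle point and of the minima on both sides as B3LYP-D3(BJ)/def2-SVP gave them, the barrier in electronic energy above the minimum at the reactant end of the path in the gas phase is 29.9 kcal/mol at B3LYP-D3(BJ)/def2-SVP, 30.7 kcal/mol at PBE0-D3(BJ)/def2-SVP, 35.1 kcal/mol at ωB97X-D/6-311+G(d,p), 35.5 kcal/mol at ωB97X-D/def2-TZVP and 35.6 kcal/mol at ωB97M-V/def2-TZVP. The blind forecast of 31.0 kcal/mol for the barrier in electronic energy above the minimum at the reactant end of the path at ωB97M-V/def2-TZVP//B3LYP-D3(BJ)/def2-SVP in the gas phase lies 4.6 kcal/mol under the calculated value.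

The geometry of the saddle point is the next question. For the forming bond the calculation has C7-C5 measuring 1.55 Å at the product end of the path and C7-C5 measuring 2.05 Å at the transition state. The forecast of 2.20 Å for C7-C5 is 0.15 Å longer than the calculated value and counts as a hit. For the breaking bond the optimised structures have C4-C8 measuring 1.55 Å at the reactant end of the path and C4-C8 measuring 2.05 Å at the transition state. The forecast of 2.10 Å for C4-C8 is 0.05 Å longer than the calculated value and counts as a hit. C7-C5 at the transition state, 2.05 Å, and C4-C8, 2.05 Å, are about the same.

Charges and bond orders come next, and charges are IAO charges and bond orders are Wiberg bond orders in the IAO basis, at B3LYP-D3(BJ)/def2-SVP. The carbon C4 has a charge of -0.15 e on C4 at the reactant end of the path and a charge of -0.18 e on C4 at the transition state. Its former partner C8 has a charge of -0.25 e on C8 at the reactant end of the path and a charge of -0.24 e on C8 at the transition state. The saddle point shows a C7-C5 bond order of 0.49 and a C4-C8 bond order of 0.49. Along the chain of C4, C1 and C7 it shows a C1-C4 bond order of 1.39 and a C7-C1 bond order of 1.44. Along the chain of C8, C3 and C5 the values are a C8-C3 bond order of 1.38 and a C3-C5 bond order of 1.39. C7-C5 stands at 50% of its change in bond order, and C4-C8 stands at 50% of its change in bond order. The two forming and breaking bonds have made 50% of their change in bond order on average. The same structure carries a synchronicity of 1.00 at the transition state. As for the place of the saddle point along the path, the blind forecast that the transition state would be central holds: the transition state is central.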